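The ring in which the bonds change has four atoms at the saddle point of `C=[CH:1]C.N[O:3][CH:9]=O>>C=[C:1](C)[CH:9]=O.N[OH:3]`: C1 and H1 from one molecule, O3 and C9 from the other. The bonds that change in this step: a carbon-carbon bond forms, a hydrogen-oxygen bond forms, a carbon-hydrogen bond breaks and a carbon-oxygen bond breaks; the members of its class, steps that start from two molecules, drawn from a public data set and recomputed here, share this pattern. Of a structure only the changing bonds, and which of them have an atom in common, decide on membership; 10 non-hydrogen atoms is the largest member's size. Propene, `C=[CH:1]C`, has C1 as its central carbon, double-bonded to a methylene end and bearing a methyl group and the single hydrogen H1. The other molecule, `N[O:3][CH:9]=O`, is the formyl ester of hydroxylamine: O3 has two neighbours, the nitrogen of an amino group and C9, and it bears no hydrogen. C9 is a formyl carbon, with one hydrogen of its own and a doubly bonded oxygen that is a different atom from O3. C1-H1 breaks in the propene, and C9-O3 breaks in the ester. New in `C=[C:1](C)[CH:9]=O`, which is methacrolein, is the C1-C9 bond: C1 now bears the formyl group where it bore H1. New in `N[OH:3]`, which is hydroxylamine, is the H1-O3 bond: O3 now bears the former H1 where it bore C9. Measured from the separated molecules, the two barriers share one level, B3LYP-D3(BJ)/def2-SVP in the gas phase, which also gave geometries and harmonic frequencies; in this class two molecules meet at the saddle point. A barrier with zero-point energy is the electronic barrier plus the change in the energy that vibrations retain at absolute zero. This step's barrier is 64.1 kcal/mol in electronic energy and 61.6 kcal/mol with zero-point energy: a correction of -2.5 kcal/mol. Counted over 71 of the class's steps, the correction has a median of -3.0 kcal/mol; the middle four fifths reach from -4.0 kcal/mol to -2.1 kcal/mol; the step told here lies inside that range. To estimate a further step of this class, take 3.0 kcal/mol off its electronic barrier and expect to be within 1.0 kcal/mol, as for at least four in five counted steps. On this step the rule predicts 61.1 kcal/mol, the calculation finds 61.6 kcal/mol, 0.5 kcal/mol away, inside the margin.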